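Start with the groups on the reacting atoms, as you can read them in this drawing: `CC(=O)[CH:8]=[N+:5]=[N-:3].C/[CH:2]=[CH:7]/CO>>CC(=O)[C@@H:8]1[N:5]=[N:3][C@H:2](C)[C@H:7]1CO`.

The step drawn here, read from left to right, is a 1,3-dipolar cycloaddition of a diazo compound to an alkene.

What sits on C8 in the first molecule? An acetyl group and one hydrogen, and C8 is joined by a double bond to N5. N5 carries the formal plus charge and is joined by a double bond to N3, the end atom, which carries the formal minus charge. The chain of reacting atoms in this molecule runs C8, N5, N3, with the carbonyl carbon of the acetyl group bonded to C8.

Now the second molecule. What do you find at its double bond? C2 bears a methyl group and one hydrogen, C7 bears a hydroxymethyl group and one hydrogen, and the methyl and hydroxymethyl groups are drawn trans across C7-C2. Neither molecule holds a ring as drawn.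

Which bonds change? Read the labels across the arrow. C8 and C7 share no bond on the left and are bonded on the right: C8-C7 forms. The same goes for N3 and C2: N3-C2 forms. These two new bonds link the two ends of the chain to the two carbons of the alkene. C8-N5 drops to a single bond, and C7-C2 drops to a single bond. At the saddle point the five reacting atoms C8, N5, N3, C2 and C7 form a ring, and the carbonyl of the acetyl group is turned s-trans to the reacting double bond C8-N5.

What is new in the product? A ring of five atoms, drawn with a nitrogen-nitrogen double bond and with no formal charges. Its three ring carbons are drawn as stereocentres, each with one hydrogen: C8 bears the acetyl group, C2 the methyl group and C7 the hydroxymethyl group.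

Counted from the separated molecules; in this class two molecules meet at the saddle point; all at B3LYP-D3(BJ)/def2-SVP, geometries and harmonic frequencies too, as ideal gases at 298.15 K and 1 atm each. Added here are the changes in zero-point energy and thermal enthalpy and the entropy term, which is minus the temperature times the change in entropy. 11.3 kcal/mol in electronic energy, 26.5 kcal/mol in free energy: a correction of +15.2 kcal/mol. Two molecules become one unit at the saddle point, so free motion turns into vibration: the entropy term alone comes to +14.4 kcal/mol. 641 reactions counted for the class: a median correction of +14.4 kcal/mol, four in five between +13.4 kcal/mol and +15.5 kcal/mol; here it lies inside that range. What to try on a further reaction of the class: add 14.4 kcal/mol, allow a margin of 1.1 kcal/mol; at least four cases in five stayed inside that. 11.3 kcal/mol plus 14.4 kcal/mol makes 25.7 kcal/mol; computed: 26.5 kcal/mol; the gap, 0.8 kcal/mol, lies inside the margin.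

How often such an estimate holds was counted on some computed cases of the class; for further cases it may hold less often.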